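Let us put the two reactions on the board and read what is drawn. The methyl member is `C[C:3](=O)[OH:5].C[CH:7]=[CH2:1]>>C[C:3](=O)[CH2:1][C@H:7](C)[OH:5]`, and the 1-hydroxyethyl member is `CC(O)[CH:7]=[CH2:1].C[C:3](=O)[OH:5]>>CC(O)[CH:7]([OH:5])[CH2:1][C:3](C)=O`. The acid `C[C:3](=O)[OH:5]` is common to both of them. In each case C3-C1 forms, O5-C7 forms and C3-O5 breaks, while C7-C1 drops to a single bond. The reacting atoms make a ring of four atoms at the transition state. The varied group sits directly on C7, the alkene carbon that receives O5. In one alkene that group is a methyl; in the other it is a 1-hydroxyethyl, whose own oxygen sits one carbon out from C7.

What would we say with only the drawings in hand? The forecaster pictured C7 as taking on some cationic character while O5 comes over. It reasoned that the oxygen in the 1-hydroxyethyl group should pull electron density away from C7 through the bonds, and that this alone would add something to the barrier. Against that, the forecaster expected the hydroxyl hydrogen of the group to reach an oxygen of the acid at the transition state. It argued that the separate reactants would have no such contact, so that the stabilisation would count for the transition state alone. The forecaster judged that this second effect would weigh heavier, and it expected the 1-hydroxyethyl member to have the lower barrier.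

Before any energy goes on the board, the convention: energies are given in electronic energy at B3LYP-D3/TZVP in the gas phase, unless something else is named, and a barrier is counted from the separate reactants, each as the data set optimised it on its own. The energies are the RGD1 data set's own, at B3LYP-D3/TZVP; the set assigned each saddle point to its reaction with a trained classifier and reports no path followed from any of them at a DFT level; bond orders and charges are ours, at B3LYP-D3(BJ)/def2-SVP on the data set's geometries. On which member comes out where: the blind forecast that the 1-hydroxyethyl member would have the lower barrier holds: the barrier in electronic energy at B3LYP-D3/TZVP in the gas phase (above the separate reactants, each as the data set optimised it on its own) for the 1-hydroxyethyl member, 46.4 kcal/mol, is lower than that for the methyl member, 50.9 kcal/mol. Now the size of the difference, where the calculation finds that the barrier in electronic energy at B3LYP-D3/TZVP in the gas phase (above the separate reactants, each as the data set optimised it on its own) of the 1-hydroxyethyl member lies 4.5 kcal/mol below that of the methyl member. The blind forecast of 2.0 kcal/mol for the gap by which the 1-hydroxyethyl member would lie below the other, both barriers taken in electronic energy at B3LYP-D3/TZVP in the gas phase (above the separate reactants, each as the data set optimised it on its own), came out 2.5 kcal/mol too small.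

Next we look at each saddle point in turn, and for that we need one definition: by bond order is meant the Wiberg bond order in the IAO basis, by charge the IAO charge, at B3LYP-D3(BJ)/def2-SVP on the data set's geometries. The group stands on C7. The bond to ask about at once is the one from O5 to C7, and here the share of its change in bond order that O5-C7 has made at the transition state of the methyl member, 34%, and the share of its change in bond order that C7-O5 has made at the transition state of the 1-hydroxyethyl member, 30%, are about the same. Its partner in the ring is the new carbon-carbon bond, for which the share of its change in bond order that C3-C1 has made at the transition state of the methyl member, 57%, and the share of its change in bond order that C1-C3 has made at the transition state of the 1-hydroxyethyl member, 59%, are about the same. Within each member, at the transition state of the methyl member, O5-C7 is less advanced than C3-C1, and at the transition state of the 1-hydroxyethyl member, C7-O5 is less advanced than C1-C3. For the breaking bond, the share of its change in bond order that C3-O5 has made at the transition state of the methyl member, 45%, and that at the transition state of the 1-hydroxyethyl member, 43%, are about the same. In the 1-hydroxyethyl member we can add that C1-C3 is further along than C3-O5 at the transition state of the 1-hydroxyethyl member. As to position, the transition state is central in both members.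

Now the charges around the ring. At the carbon that bears the group, the charge on C7 at the transition state of the methyl member, 0.10 e, and that at the transition state of the 1-hydroxyethyl member, 0.09 e, are about the same. At the migrating oxygen, the charge on O5 at the transition state of the methyl member, -0.58 e, and that at the transition state of the 1-hydroxyethyl member, -0.58 e, are about the same. For the two carbons of the new carbon-carbon bond, the charge on C3 at the transition state of the methyl member, 0.47 e, and that at the transition state of the 1-hydroxyethyl member, 0.47 e, are about the same, and the charge on C1 at the transition state of the methyl member, -0.36 e, and that at the transition state of the 1-hydroxyethyl member, -0.36 e, are about the same.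

What remains is the product side, where the reaction energy in electronic energy at B3LYP-D3/TZVP in the gas phase (between the molecules of the two sides, each as the data set optimised it on its own) for the methyl member, -12.0 kcal/mol, is higher than that for the 1-hydroxyethyl member, -15.6 kcal/mol.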